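On seeing the reaction `O=C1CC[N+:2](=[CH2:5])[N-:7]1.O=C[CH:3]=[CH2:4]>>O=C[C@@H:3]1[N:7]2C(=O)CC[N:2]2[CH2:5][CH2:4]1`, the forecaster reasoned that the two reacting units would each have electronically very different ends. As drawn, from left to right, this step is a 1,3-dipolar cycloaddition of an azomethine imine to an alkene. Partner A is `[CH2:5]=[N+:2]1CCC(=O)[N-:7]1`, which bears N2, C5 and N7, and partner B is `[CH2:4]=[CH:3]C=O`, which bears C3 and C4.

In partner A the ring holds N2 with a formal positive charge and N7 with a formal negative charge, and the two nitrogens are bonded to each other. C5 is a methylene carbon joined to N2 by a double bond, and N7 is joined to the ring carbonyl carbon. N2 stands between C5 and N7, so C5 and N7 are the two ends of a three-atom unit. In partner B, C3 carries the formyl group and C4 is the terminal methylene carbon of the double bond. Two bonds form, C5-C4 and N7-C3. C5-N2 drops to a single bond, and C4-C3 drops to a single bond. Both formal charges disappear in the product.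

The forecaster reasoned that C5 would be strongly electron poor next to the positively charged nitrogen. It reasoned that N7 would be the nucleophilic end, with its charge shared into the neighbouring amide. The forecaster expected the largest orbital density of the alkene to lie at C4. The forecaster concluded that C5-C4 would be the more advanced forming bond, and that N7-C3 would stay well behind it. The forecaster expected a forming distance for C5-C4 clearly shorter than that for N7-C3. The forecaster argued that a dipole of this kind would react readily with this alkene, and that the barrier counted from the complex would rise with the loss of amide delocalisation on N7. The forecaster judged that the transition state would be early, because the dipole would already be stabilised and the product would gain two strong bonds, though the first reason is mistaken, since a stabilised reactant favours a later transition state.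

Turning to the calculation, unless the sentence names something else, read every energy as electronic energy at ωB97M-V/def2-TZVP on geometries from B3LYP-D3(BJ)/def2-SVP in the gas phase and every barrier as measured from the complex of the two partners. The calculation places the HOMO of partner A at -6.2 eV at B3LYP-D3(BJ)/def2-SVP and the LUMO of partner A at -1.7 eV at B3LYP-D3(BJ)/def2-SVP. Opposite them stand the HOMO of partner B at -7.2 eV at B3LYP-D3(BJ)/def2-SVP and the LUMO of partner B at -2.1 eV at B3LYP-D3(BJ)/def2-SVP. The gap from the HOMO of partner A to the LUMO of partner B at B3LYP-D3(BJ)/def2-SVP, 4.2 eV, is smaller than the gap from the HOMO of partner B to the LUMO of partner A at B3LYP-D3(BJ)/def2-SVP, 5.5 eV.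

The path itself is the next question. The path runs in two stages through a single transition state, with no minimum between them. The transition state carries a single imaginary frequency of 393i cm-1. In that motion, C5-C4 makes up 94% of the stretching of the two forming bonds in the imaginary mode, and N7-C3 makes up 6% of the stretching of the two forming bonds in the imaginary mode. How high does this transition state lie? The computed climb is an 11.3 kcal/mol barrier at ωB97M-V/def2-TZVP//B3LYP-D3(BJ)/def2-SVP in the gas phase, in electronic energy, above the complex of the two partners. The blind forecast of 14.0 kcal/mol for the barrier in electronic energy above the complex of the two partners at ωB97M-V/def2-TZVP//B3LYP-D3(BJ)/def2-SVP in the gas phase turned out 2.7 kcal/mol too high. The two ends of the path are separated by a -31.5 kcal/mol reaction energy at ωB97M-V/def2-TZVP//B3LYP-D3(BJ)/def2-SVP in the gas phase, in electronic energy, between the minima at the two ends of the path.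

Two further quantities describe the transition state: what each partner pays to change its shape, and what the deformed partners gain from each other. The electronic distortion energy of partner A at B3LYP-D3(BJ)/def2-SVP in the gas phase, 9.9 kcal/mol, and that of partner B, 9.1 kcal/mol, are about the same. Against that cost stands an electronic interaction energy of -22.9 kcal/mol between the two distorted partners at the transition state at B3LYP-D3(BJ)/def2-SVP in the gas phase.

The geometry comes next. The optimised structure has C5-C4 at 2.03 Å at the transition state, and the forecast of 2.15 Å for C5-C4 turned out 0.12 Å too long, which counts as a hit. For the second new bond, the same structure shows N7-C3 at 2.58 Å. The forecast of 2.45 Å for N7-C3 turned out 0.13 Å too short, which counts as a hit. The path finishes with C5-C4 at 1.54 Å at the product end of the path and N7-C3 at 1.45 Å.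

The electrons are the remaining question. The bond orders are of Wiberg's kind, in the IAO basis and the charges are IAO charges, at B3LYP-D3(BJ)/def2-SVP. The two forming bonds carry a bond order of 0.47 for C5-C4 at the transition state and a bond order of 0.17 for N7-C3. The two bonds drawn double in the reactants show a bond order of 1.31 for C5-N2 and a bond order of 1.46 for C4-C3. Across the two partners, partner A has given up 0.15 e of charge at the transition state, and partner B has taken up 0.15 e of charge at the transition state. At the nitrogen end of partner A stands N7 with a charge of -0.34 e at the reactant end of the path, set against N7 with a charge of -0.27 e at the transition state. The methylene end of partner A shows C5 with a charge of -0.21 e at the reactant end of the path and C5 with a charge of -0.17 e at the transition state. In partner B the terminal carbon shows C4 with a charge of -0.24 e at the reactant end of the path and C4 with a charge of -0.25 e at the transition state, and the carbon bearing the formyl group shows C3 with a charge of -0.17 e at the reactant end of the path and C3 with a charge of -0.18 e at the transition state.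

How far have the new bonds come at this point? C5-C4 has made 46% of its change in bond order, and N7-C3 has made 16% of its change in bond order. The two forming bonds have made 31% of their change in bond order on average. The blind forecast that the transition state would be early holds: the transition state is early.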